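In `[CH3:4][OH:3].C/[N:8]=[CH:7]/c1ccccc1Cl>>[CH2:4]=[O:3].C[NH:8][CH2:7]c1ccccc1Cl`, the bonds H4-C7 and H3-N8 have to be made, and the bonds H4-C4 and O3-H3 have to be broken. As drawn, from left to right, this step is an uncatalysed transfer of two hydrogens from an alcohol to an imine.

What is the alcohol? It is methanol, `[CH3:4][OH:3]`. Its carbon C4 bears three hydrogens, H4 among them, and its oxygen O3 bears one hydrogen, H3. The bonds from C4 to the other two hydrogens stand on neither list of bonds made or broken.

What is the imine? In `C/[N:8]=[CH:7]/c1ccccc1Cl`, C7 and N8 are joined by a double bond. C7 bears one hydrogen and a six-membered carbon ring, and the ring carbon next to the one joined to C7 carries a chlorine atom. N8 bears a methyl group and no hydrogen.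

Which hydrogen ends up on which atom? H4 leaves C4 and ends on C7. H3 leaves O3 and ends on N8. Each reacting atom of the alcohol gives up one hydrogen, and each reacting atom of the imine takes one up.

What is new in the products? C4-O3 rises to a double bond, and C7-N8 drops to a single bond. One product is formaldehyde, `[CH2:4]=[O:3]`, in which C4 bears two hydrogens and O3 bears none. The other is a secondary amine, `C[NH:8][CH2:7]c1ccccc1Cl`, in which N8 bears the former H3 and C7 bears the former H4 beside its original hydrogen.

Which groups keep all their bonds? The methyl group on N8 and the chlorine-bearing ring on C7 do. Two neutral molecules go in, and two neutral molecules come out.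

Geometries from B3LYP-D3(BJ)/def2-SVP; on them electronic energies in the gas phase, barriers from the separated molecules. From B3LYP-D3(BJ)/def2-SVP to B3LYP-D3(BJ)/def2-TZVP this step's barrier goes from 19.7 kcal/mol to 24.8 kcal/mol: by +5.1 kcal/mol. In its class, 50 steps computed alike, the same change comes to +5.7 kcal/mol in the median and to between +5.0 kcal/mol and +6.8 kcal/mol in eight of ten: this step lies inside that span. A next step of this class computed alike: its barrier at B3LYP-D3(BJ)/def2-SVP plus the class's median, give or take 1.1 kcal/mol, is what to expect at B3LYP-D3(BJ)/def2-TZVP: it held in eight of ten or more of these steps. On this step itself 19.7 kcal/mol with the median added gives 25.4 kcal/mol, 0.6 kcal/mol from the 24.8 kcal/mol at B3LYP-D3(BJ)/def2-TZVP: within that allowance; with nothing added the two barriers lie 5.1 kcal/mol apart; this step is itself among the 50 steps counted.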